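The bonds to be made in `c1ccc([C:5]#[N+:1][CH2-:3])cc1.CO[CH:4]=[CH2:6]>>CO[C@H:4]1[CH2:3][N:1]=[C:5](c2ccccc2)[CH2:6]1` are C5-C6 and C3-C4. One reactant, `c1ccc([C:5]#[N+:1][CH2-:3])cc1`, offers a chain of three atoms, C5, N1 and C3. C5 carries a phenyl ring and is drawn triply bonded to N1, which bears a formal positive charge; C3 is a methylene end, singly bonded to N1, with a formal negative charge. The other reactant, `CO[CH:4]=[CH2:6]`, offers the double bond between C4 and C6: C4 carries a methoxy group, and C6 is a methylene end. The new bonds join the two ends of the chain to the two ends of that double bond, C5 to C6 and C3 to C4. In the same step C6-C4 drops to a single bond.

The drawn product, `CO[C@H:4]1[CH2:3][N:1]=[C:5](c2ccccc2)[CH2:6]1`, holds a five-membered ring of one nitrogen atom and four carbon atoms. Both new bonds belong to that ring, and so does N1. C4 keeps its methoxy group and is drawn as a stereocentre; C5 keeps its phenyl ring and is drawn doubly bonded to N1; C3 and C6 stand as ring methylene groups. The step drawn here, read from left to right, is a 1,3-dipolar cycloaddition of a nitrile ylide to an alkene.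

Two conventions apply to the numbers in this discussion. What follows is electronic energy at B3LYP-D3(BJ)/def2-SVP in the gas phase wherever nothing else is named, with each barrier counted from the complex of the two partners. The bond orders are of Wiberg's kind, in the IAO basis. The path runs in one stage.

The distances to look at are those between C5 and C6 and between C3 and C4. 1% into the stretch of the path in which the bonds change, the electronic energy at B3LYP-D3(BJ)/def2-SVP in the gas phase stands at 8.1 kcal/mol above the complex of the two partners; C5-C6 is 2.75 Å long (bond order 0.05), C3-C4 is 2.94 Å long (0.05). Where does the transition state lie? The transition state comes at 40% of the stretch of the path in which the bonds change. How high does the energy stand there, and how long are C5-C6 and C3-C4? 40% into the stretch of the path in which the bonds change, the electronic energy at B3LYP-D3(BJ)/def2-SVP in the gas phase stands at 14.5 kcal/mol above the complex of the two partners; C5-C6 is 2.38 Å long (bond order 0.27), C3-C4 is 2.44 Å long (0.26). The step carries a barrier in electronic energy above the complex of the two partners at B3LYP-D3(BJ)/def2-SVP in the gas phase that comes to 14.5 kcal/mol. Set beside it stands a barrier in electronic energy above the complex of the two partners at ωB97M-V/def2-TZVP//B3LYP-D3(BJ)/def2-SVP in the gas phase that comes to 16.3 kcal/mol. How far have the two new bonds come at the transition state? The two forming bonds have made 27% of their change in bond order at the transition state, on average: by that measure (under 40% early, over 60% late) it is early; where it lies on the way, in per cent of the stretch, is another measure.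

At 40% of the stretch of the path in which the bonds change the path is not yet at its end: the energy there lies 75.6 kcal/mol above the minimum at the product end of the path. The calculation finds a reaction energy in electronic energy between the minima at the two ends of the path at B3LYP-D3(BJ)/def2-SVP in the gas phase that comes to -61.1 kcal/mol. B3LYP-D3(BJ)/def2-SVP puts this step's reaction energy too high: on the same geometries ωB97M-V/def2-TZVP gives -69.2 kcal/mol.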